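As a synthetic chemist I start with what is attached where, and this is the drawing: `C[N+:6](=[CH2:3])[C-:9](C#N)[C:2](CC#N)=[O:5]>>C[N:6]1[CH2:3][O:5][C:2](CC#N)=[C:9]1C#N`. N6 carries a methyl group and a positive charge, and it holds the methylene end C3 by a double bond. Its third neighbour, C9, carries the negative charge and a cyano group. Next door to C9 sits the carbonyl carbon C2, with its oxygen O5 and a cyanomethyl group.

The step drawn here, read from left to right, is a ring closure of an acyl azomethine ylide to a 4-oxazoline.

Comparing the two sides, the carbonyl oxygen O5 has to reach the methylene end C3. The new bond C3-O5 forms. C2-O5 drops to a single bond, N6-C3 drops to a single bond, and C9-C2 rises to a double bond. The cyano group on C9 and the cyanomethyl group on C2 come through untouched. The product is neutral as drawn and has a five-membered ring.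

What I want from a calculation is a price for this closure, and a feel for how far that price depends on the method. The saddle point and the minima on both sides were optimised at B3LYP-D3(BJ)/def2-SVP. Two further levels, ωB97M-V/def2-TZVP and ωB97X-D/6-311+G(d,p), are single points on those same structures. How high is the barrier at each of the three levels? How far apart do the numbers lie? And what does closing the ring release or cost?

Unless something else is named, an energy here is an electronic energy at B3LYP-D3(BJ)/def2-SVP in the gas phase, and a barrier is counted from the reactant at its lowest located minimum.

Take the single points one at a time, in the order just named, and begin with the shifts. In electronic energy in the gas phase, the change from B3LYP-D3(BJ)/def2-SVP to ωB97M-V/def2-TZVP//B3LYP-D3(BJ)/def2-SVP lowers the barrier, counted from the reactant at its lowest located minimum, by 2.3 kcal/mol. For the second single point, in electronic energy in the gas phase, the change from B3LYP-D3(BJ)/def2-SVP to ωB97X-D/6-311+G(d,p)//B3LYP-D3(BJ)/def2-SVP lowers the barrier, counted from the reactant at its lowest located minimum, by 1.4 kcal/mol.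

Now the barriers themselves, in the same order, with the geometry's own level at the head. The barrier in electronic energy above the reactant at its lowest located minimum in the gas phase, always with the saddle point and the minima on both sides as optimised at B3LYP-D3(BJ)/def2-SVP, comes to 10.9 kcal/mol at B3LYP-D3(BJ)/def2-SVP, 8.6 kcal/mol at ωB97M-V/def2-TZVP and 9.5 kcal/mol at ωB97X-D/6-311+G(d,p).

The remaining entries set the ring against the open form, level by level, in that order again. The ring closure comes with a reaction energy of -0.4 kcal/mol in electronic energy between the separate, relaxed molecules of the two sides at B3LYP-D3(BJ)/def2-SVP in the gas phase. The next entry is a reaction energy of -5.8 kcal/mol in electronic energy between the separate, relaxed molecules of the two sides at ωB97M-V/def2-TZVP//B3LYP-D3(BJ)/def2-SVP in the gas phase. The last entry is a reaction energy of -4.0 kcal/mol in electronic energy between the separate, relaxed molecules of the two sides at ωB97X-D/6-311+G(d,p)//B3LYP-D3(BJ)/def2-SVP in the gas phase.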